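`[Cl:4][C:7][Cl:8].CCCC(C)(C)[C:5]#[CH:9]`

The bonds to make are C7-C9 and C7-C5, and you can read them off the step `[Cl:4][C:7][Cl:8].CCCC(C)(C)[C:5]#[CH:9]>>CCCC(C)(C)[C:5]1=[CH:9][C:7]1([Cl:4])[Cl:8]`. Both end on C7, the carbon that holds two chlorines in `[Cl:4][C:7][Cl:8]`. Nothing has to be broken outright: the carbon-carbon triple bond of the alkyne ends up as the double bond of a ring of three carbons.

What carries the change? Look at the alkyne of the propyl member, `CCCC(C)(C)[C:5]#[CH:9]`, and then at that of the methoxycarbonyloxy member, `COC(=O)OC(C)(C)[C:5]#[CH:9]`. C9 holds a hydrogen in both. C5 holds a carbon with two methyl groups, and that carbon also holds the group we swap. So the change sits on the carbon next to C5, on no atom that gains a bond. What can a swap at that position do? Does it reach the barrier at all? Does it touch C7-C5, the new bond at the atom beside it? Does it touch C7-C9, at the other end of the alkyne?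

Let us take the barrier to begin with. For all the energies here, unless something else is named, barriers are counted from the separated molecules and given in electronic energy, in the gas phase, at ωB97M-V/def2-TZVP//B3LYP-D3(BJ)/def2-SVP. In the calculation, going from the methoxycarbonyloxy member to the propyl member lowers the barrier in electronic energy above the separated molecules at ωB97M-V/def2-TZVP//B3LYP-D3(BJ)/def2-SVP in the gas phase by 1.4 kcal/mol, from 3.0 kcal/mol to 1.6 kcal/mol.

Now open up the two transition states. You need one convention for talking about how far a bond has come: the bond orders are of Wiberg's kind, in the IAO basis, at B3LYP-D3(BJ)/def2-SVP. What do the two new bonds measure inside each member? C7-C9 at the transition state of the methoxycarbonyloxy member, 2.61 Å, is longer than C7-C5, 2.18 Å, and C7-C9 at the transition state of the propyl member, 2.56 Å, is longer than C7-C5, 2.19 Å.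

Across the pair, you start with C7-C5, at the atom beside the change. The two members are about the same in the C7-C5 distance, the share of its change in bond order that C7-C9 has made and the share of its change in bond order that C7-C5 has made, all at the transition state. Then go to the other end of the alkyne, where C7-C9 is forming. C7-C9 at the transition state of the methoxycarbonyloxy member, 2.61 Å, is longer than that bond at the transition state of the propyl member, 2.56 Å. What about progress inside the propyl member? At the transition state of the propyl member, C7-C5 and C7-C9 are about equally far along. And where on the path do the saddle points lie? The transition state is early in both members.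

Where does the step end, once the ring is closed? The reaction energy in electronic energy between the separate, relaxed molecules of the two sides at ωB97M-V/def2-TZVP//B3LYP-D3(BJ)/def2-SVP in the gas phase for the methoxycarbonyloxy member, -69.2 kcal/mol, and that for the propyl member, -69.2 kcal/mol, are about the same. Finally, you can hold the two barriers side by side at the level used for the geometries: the barrier in electronic energy above the separated molecules at B3LYP-D3(BJ)/def2-SVP in the gas phase for the methoxycarbonyloxy member, -1.9 kcal/mol, is higher than that for the propyl member, -3.5 kcal/mol.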